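On seeing `CC(C)[C:9]#[CH:3].C[BH:2]C>>CC(C)[C:9](=[CH2:3])[B:2](C)C`, the forecaster thought of the empty orbital on boron engaging the triple bond. The step drawn here, read from left to right, is a hydroboration of an alkyne by a free monomeric borane, boron and hydrogen adding to one side over four centres. Partner A is `[CH:3]#[C:9]C(C)C`, which bears C3 and C9, and partner B is `C[BH:2]C`, which bears B2 and H2.

The drawing can be read before anything is computed. Boron ends on C9, the internal alkyne carbon that carries the isopropyl group, and the hydrogen that leaves boron ends on C3, the terminal carbon. The bonds C9-B2 and C3-H2 form, and B2-H2 breaks.

The forecaster reasoned that the isopropyl group and the methyl groups on boron made this orientation the less favourable one. It expected these groups to raise the barrier somewhat. The forecaster judged that addition of this borane should be facile all the same. The forecaster pictured boron engaging the alkyne while the hydrogen transfer should lag. It expected C9-B2 to stay stretched beyond its final length at the transition state. It also expected C3-H2 to stay long, with the hydrogen transfer incomplete. The forecaster concluded that the transition state should be early, with a reactant-like alkyne and a long carbon-hydrogen distance.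

What has to be known to test this? Three things: the lengths of the bonds at the saddle point, how far each bond has changed there, and the height of the climb.

Begin with the bond to boron, and with a yardstick for it. The product has C9-B2 at 1.57 Å at the product end of the path, and the optimised saddle point has C9-B2 at 1.76 Å at the transition state. The forecast of 1.95 Å for C9-B2 was 0.19 Å too long.

And the migrating hydrogen, how far does it stand from C3? The product end gives C3-H2 at 1.09 Å at the product end of the path, and the saddle point gives C3-H2 at 1.78 Å at the transition state. On this distance, the forecast of 1.62 Å for C3-H2 was 0.16 Å too short.

The bond that hydrogen leaves needs checking too. The path starts with B2-H2 at 1.21 Å at the reactant end of the path and reaches B2-H2 at 1.25 Å at the transition state.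

Lengths say where the atoms stand, and a sceptic wants a separate measure of how far each bond has changed. By bond order is meant the Wiberg bond order in the IAO basis, by charge the IAO charge, at B3LYP-D3(BJ)/def2-SVP. The saddle point carries C9-B2 with a bond order of 0.56 at the transition state, C3-H2 with a bond order of 0.15 and B2-H2 with a bond order of 0.73. C9-B2 has made 52% of its change in bond order, while C3-H2 has made 16% of its change in bond order. B2-H2 has made 24% of its change in bond order, and on average the three forming and breaking bonds stand at 31% of their change in bond order. C9-B2 is further along than C3-H2 at the transition state, and along the path the bonds change in one stage. As for the place of the saddle point on the path, the blind forecast that the transition state would be early holds: the saddle point is early.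

Does charge pass between the two molecules on the way up? Partner A has given up 0.23 e of charge at the transition state, and partner B has taken up 0.23 e of charge at the transition state. Boron itself shows B2 with a charge of 0.20 e at the reactant end of the path and B2 with a charge of 0.03 e at the transition state.

Which pairing of frontier orbitals lies closer? The gap from the HOMO of partner B to the LUMO of partner A at B3LYP-D3(BJ)/def2-SVP, 9.4 eV, is larger than the gap from the HOMO of partner A to the LUMO of partner B at B3LYP-D3(BJ)/def2-SVP, 6.5 eV.

Energies remain to be settled, and their terms have to be fixed beforehand. What follows is enthalpy at ωB97M-V/def2-TZVP on geometries from B3LYP-D3(BJ)/def2-SVP in the gas phase wherever nothing else is named, with each barrier counted from the separated molecules.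

What does it cost to bend each molecule into its shape at the saddle point? The electronic distortion energy of partner A at B3LYP-D3(BJ)/def2-SVP in the gas phase, 7.5 kcal/mol, is smaller than that of partner B, 20.3 kcal/mol. Opposite these costs stands an electronic interaction energy of -27.3 kcal/mol between the two distorted partners at the transition state at B3LYP-D3(BJ)/def2-SVP in the gas phase.

How much does the whole step release? The calculation returns a reaction energy in enthalpy between the separate, relaxed molecules of the two sides at ωB97M-V/def2-TZVP//B3LYP-D3(BJ)/def2-SVP in the gas phase that comes to -43.5 kcal/mol.

That leaves the height of the climb, the quantity the forecaster committed to first. One figure is a barrier of 6.0 kcal/mol in enthalpy above the separated molecules at B3LYP-D3(BJ)/def2-TZVP//B3LYP-D3(BJ)/def2-SVP in the gas phase. The other is a barrier of 3.3 kcal/mol in enthalpy above the separated molecules at ωB97M-V/def2-TZVP//B3LYP-D3(BJ)/def2-SVP in the gas phase. The blind forecast of 13.0 kcal/mol for the barrier in enthalpy above the separated molecules at ωB97M-V/def2-TZVP//B3LYP-D3(BJ)/def2-SVP in the gas phase was 9.7 kcal/mol too high.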